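`CO[C:7]1=[C:1](Br)[C@@H:8]2CC[C@H:2]1[C:9]2=[O:3]>>CO[C:7]1=[CH:2]CC[CH:8]=[C:1]1Br.[C-:9]#[O+:3]`

`CO[C:7]1=[C:1](C=O)[C@H:8]2CC[C@@H:2]1[C:9]2=[O:3]>>CO[C:7]1=[CH:2]CC[CH:8]=[C:1]1C=O.[C-:9]#[O+:3]`

The pair shown is made of two reactions of a single class: from left to right as drawn, a cheletropic loss of carbon monoxide from a cyclic ketone to a diene each time.

The bromo member carries a bromine atom on C1 where the formyl member carries a formyl group; that is the one change between the two structures. On the left-hand side of each reaction stands a single molecule, a bicyclic ketone in which the carbonyl carbon C9 bridges C8 and C2 of a six-membered carbon ring, with a double bond C1-C7 and a methoxy group on C7. On the right-hand side stand two molecules: a six-membered ring diene, and carbon monoxide made of C9 and O3. In both members the bonds C8-C9 and C2-C9 are gone. C1-C7 drops to a single bond, and C8-C1 and C7-C2 each rise to a double bond. C9-O3, drawn double in the ketone, is drawn triple in carbon monoxide. On the left-hand side the changed group sits on C1, an atom of the double bond C1-C7 and a neighbour of C8, which holds a bond to C9. On the right-hand side it sits on C1 of the diene, an atom of the new double bond C8-C1, joined by a single bond to C7.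

Which member has the lower, that is the more negative, reaction energy is said only for differences above 1.0 kcal/mol; only the kind of energy changes; level and medium stay B3LYP-D3(BJ)/def2-SVP and the gas phase; for both members the reaction energy is taken between the separate, relaxed molecules of the two sides, right-hand side less left-hand side; the same structures, optimised at B3LYP-D3(BJ)/def2-SVP, are used for both kinds of energy, and the harmonic frequencies come from that level; in the zero-point-corrected energy each molecule's electronic energy is raised by the zero-point energy of its harmonic vibrations. Taken in electronic energy, the reaction energy is 10.0 kcal/mol in the bromo member's case and 12.8 kcal/mol in the formyl member's: a difference of 2.8 kcal/mol, and the bromo member lies lower. In the zero-point-corrected energy, 5.9 kcal/mol is computed as the reaction energy of the bromo member, 8.7 kcal/mol as that of the formyl member: a difference of 2.8 kcal/mol, and the bromo member lies lower. Run the formyl member's reaction forwards and the bromo member's backwards, on paper: the energy of that exchange is the formyl member's reaction energy less the bromo member's. The bromo member's reaction energy shifts by -4.1 kcal/mol between electronic energy and the zero-point-corrected energy; the formyl member's shifts by -4.1 kcal/mol: the difference stays at +2.8 kcal/mol, the same to the tenth. Within the class (320 counted pairs from 264 reactions), by size, reaction energies shift by 4.1 kcal/mol in the median and differences change by 0.1 kcal/mol; eight in ten differences change by no more than 0.3 kcal/mol; of 192 pairs with a lower member in electronic energy, that member is still the lower in the zero-point-corrected energy in 178, the other one in none, and the call is too close in 14; that count includes this pair. For one more pair from the class, the difference in electronic energy serves as the estimate in the zero-point-corrected energy, to within 0.3 kcal/mol eight times out of ten; in 178 of the 192 ranked pairs the lower member stays the same; for a single reaction energy the median shift is 4.1 kcal/mol, two times the difference's 0.1 kcal/mol or more; whether the harmonic treatment is right in itself, these counts do not say. In this pair the difference is the same to the tenth at both settings, within the rule's 0.3 kcal/mol; the ranking is the same both times: the bromo member lies lower in electronic energy and in the zero-point-corrected energy.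

How often such an estimate holds was counted on some computed cases of the class; for further cases it may hold less often.

The electronic reaction energies are better taken from ωB97M-V/def2-TZVP, which on the same geometries gives +6.0 kcal/mol for the bromo member and +7.5 kcal/mol for the formyl member.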